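Exam question: what happens, bond by bond, in the step `[F:4][C:5][Cl:1].CC(C)(C)[SiH:7](C)C>>CC(C)(C)[Si:7](C)(C)[C@@H:5]([F:4])[Cl:1]`, and how high is its barrier?

C5-Si7 and C5-H7 have to form, and Si7-H7 has to break, so H7 and Si7 both end up on C5. As drawn, from left to right, this step is an insertion of a singlet carbene into the Si-H bond of a hydrosilane. Partner A is `[F:4][C:5][Cl:1]`, which bears Cl1, F4 and C5, and partner B is `C[SiH:7](C)C(C)(C)C`, which bears Si7 and H7.

On the drawn structures, C5 carries F4 and Cl1, and Si7 carries two methyl groups, a tert-butyl group and H7. The atom C5 starts with two bonds and ends with four. In the product, C5 bears F4, Cl1, the former H7 and Si7, and Si7 keeps its three carbon groups.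

Three things are open at the outset. How long are the three reacting bonds at the saddle point? Where does that point lie between reactant and product? And what does it take, in energy, to reach it, and where does the step end?

The optimised saddle point has a single imaginary frequency of 218i cm-1, and it shows C5-Si7 at 2.36 Å and C5-H7 at 1.69 Å and Si7-H7 at 1.55 Å at the transition state. The ends of the path supply the yardsticks: Si7-H7 measuring 1.50 Å at the reactant end of the path, C5-Si7 measuring 1.93 Å at the product end of the path and C5-H7 measuring 1.10 Å. Which motions make up the imaginary mode? C5-Si7 makes up 45% of the stretching of the three forming and breaking bonds in the imaginary mode and C5-H7 makes up 51% of the stretching of the three forming and breaking bonds in the imaginary mode, while Si7-H7 makes up 4% of the stretching of the three forming and breaking bonds in the imaginary mode.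

The bond orders are of Wiberg's kind, in the IAO basis and the charges are IAO charges, at B3LYP-D3(BJ)/def2-SVP. Turning from lengths to bond orders, the bond order of C5-Si7 at the transition state, 0.31, and that of C5-H7, 0.34, are about the same. The bond that has to break has an Si7-H7 bond order of 0.59 at the transition state. How far has each bond come along its change? C5-H7 and Si7-H7 are about equally far along at the transition state, and on average the three forming and breaking bonds stand at 35% of their change in bond order at the transition state. Placed between reactant and product, the saddle point is early.

What of the two bonds that C5 keeps to its halogens? The saddle point has an F4-C5 bond order of 1.07 at the transition state and a C5-Cl1 bond order of 1.09. Which partner gives electrons? Partner B has given up 0.23 e of charge at the transition state, and partner A has taken up 0.23 e of charge at the transition state.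

Now the energies. The setting, unless another is named: free energy (harmonic, 1 atm), ωB97M-V/def2-TZVP//B3LYP-D3(BJ)/def2-SVP, the gas phase, with a barrier measured from the separated molecules. What does it take to bend each partner into its saddle-point shape? The electronic distortion energy of partner A at B3LYP-D3(BJ)/def2-SVP in the gas phase, 0.7 kcal/mol, is smaller than that of partner B, 4.6 kcal/mol. Once both are bent, the partners meet with an electronic interaction energy of -4.1 kcal/mol between the two distorted partners at the transition state at B3LYP-D3(BJ)/def2-SVP in the gas phase.

How high is the step, then? The calculation gives a 16.5 kcal/mol barrier in free energy (harmonic, 1 atm) above the separated molecules at ωB97M-V/def2-TZVP//B3LYP-D3(BJ)/def2-SVP in the gas phase. And where does the step end? It closes with a reaction energy of -55.0 kcal/mol in free energy (harmonic, 1 atm) between the separate, relaxed molecules of the two sides at ωB97M-V/def2-TZVP//B3LYP-D3(BJ)/def2-SVP in the gas phase.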